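The step as drawn is `C[C:2]1=[CH:4][CH2:1][C:5](c2ccccc2Cl)=[CH:7][CH2:9]1>>C[c:2]1[cH:4][cH:1][c:5](-c2ccccc2Cl)[cH:7][cH:9]1.[H][H]`. As drawn, from left to right, this step is a loss of dihydrogen from a cyclohexa-1,4-diene to an arene.

The reacting atoms are the two methylene carbons of the diene ring, C1 and C9. C1 bears H1 and one further hydrogen; its ring neighbours are C4, a ring carbon with one hydrogen, and C5, which carries the chlorophenyl group. C9 bears H9 and one further hydrogen; its ring neighbours are C7, a ring carbon with one hydrogen, and C2, which carries the methyl group. The chlorine stands on the phenyl ring, ortho to the carbon joined to C5. C1 and C9 lie three bonds apart along either side of the ring. The left side of the step is this one molecule, a diene with its double bonds at C4-C2 and C7-C5. The right side is two molecules: a biaryl, whose arene ring is the former diene ring, and dihydrogen. The new bond is H1-H9, between the two hydrogens. The bonds that are gone are H1-C1 and C9-H9. Within the ring, C1-C4, C1-C5, C2-C9 and C9-C7 gain double-bond character, and C4-C2 and C7-C5, drawn double in the diene, are ring bonds of the arene in the biaryl.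

The energies are electronic, in the gas phase; the two levels differ in how the energy is computed, not in the structures: the geometries are those of B3LYP-D3(BJ)/def2-SVP; each reaction energy is taken between the separate, relaxed molecules of the two sides. At B3LYP-D3(BJ)/def2-SVP this step's reaction energy is -0.1 kcal/mol; at ωB97M-V/def2-TZVP it is 2.8 kcal/mol; that is a shift of +2.9 kcal/mol; the two levels give the reaction energy opposite signs. Over 117 counted steps of this class, the shift has its median at +2.7 kcal/mol; +2.3 kcal/mol to +3.5 kcal/mol holds eight of ten; this step is among those counted and lies inside that span. For a further step in this class, its reaction energy at B3LYP-D3(BJ)/def2-SVP plus 2.7 kcal/mol stands for the one at ωB97M-V/def2-TZVP, with a margin of 0.8 kcal/mol, as far as that span reaches from the median; the margin is on the shift between the two levels alone, not on how accurate either level is. This step by the rule: -0.1 kcal/mol plus 2.7 kcal/mol comes to 2.6 kcal/mol; at ωB97M-V/def2-TZVP the calculation gives 2.8 kcal/mol, 0.2 kcal/mol away, inside the margin.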